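In `FC(F)[C:5]1=[C:6](Cl)[CH2:8][C:2](=[O:1])[CH2:4]1` the ketone carbon C2 carries O1 and has a methylene on each side, C4 and C8. C4 is bound to C5, which bears the difluoromethyl group; C8 is bound to C6, which bears the chlorine. C5 and C6 share the double bond of the ring. The step as drawn: `FC(F)[C:5]1=[C:6](Cl)[CH2:8][C:2](=[O:1])[CH2:4]1>>[O+:1]#[C-:2].FC(F)[C:5]([C:6](Cl)=[CH2:8])=[CH2:4]`. The step drawn here, read from left to right, is a cheletropic loss of carbon monoxide from a cyclic ketone to a diene.

The left side is one molecule, a ketone with a five-membered ring. The right side is two molecules: carbon monoxide, `[C-:2]#[O+:1]`, and an open-chain diene, `[CH2:8]=[C:6](Cl)[C:5](=[CH2:4])C(F)F`. C8-C2 breaks and C4-C2 breaks, and C2 leaves with O1 as the carbon monoxide. C2-O1 is drawn double in the ketone and triple on the product side, with a formal plus on O1 and a formal minus on C2. No pair of atoms gets a new connection: each bond on the product side joins atoms that are already joined on the left. C8-C6 rises to a double bond, C5-C4 rises to a double bond, and C6-C5 drops to a single bond. C8 and C4 are now the two methylene ends of the diene.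

Reaction energies are differences between the separate, relaxed molecules of the two sides; the comparison is of electronic energies in the gas phase; only the level of the energy changes: the geometries are those of B3LYP-D3(BJ)/def2-SVP. From B3LYP/def2-SVP to B3LYP-D3(BJ)/def2-SVP this step's reaction energy goes from 28.7 kcal/mol to 31.6 kcal/mol: a shift of +2.9 kcal/mol. Among the 454 steps counted for this class, the shift has its median at +3.7 kcal/mol; +2.7 kcal/mol to +4.2 kcal/mol holds eight of ten; this step, one of those counted, lies inside that span. As to a further step of the class, the estimate of the reaction energy at B3LYP-D3(BJ)/def2-SVP is the value at B3LYP/def2-SVP plus 3.7 kcal/mol, with a margin of 1.0 kcal/mol, that span's farthest reach from its median; what the margin covers is the shift's spread among the counted steps, not the error of either level. On this step: 28.7 kcal/mol plus 3.7 kcal/mol gives 32.4 kcal/mol, where B3LYP-D3(BJ)/def2-SVP gives 31.6 kcal/mol; the difference, 0.8 kcal/mol, is inside the margin. On the same geometries the more reliable ωB97M-V/def2-TZVP gives this step a reaction energy of +26.4 kcal/mol.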